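Look at what is drawn. The ethyl member is `CC/[CH:1]=[N+:3](\C)[CH2-:6].CC[C:7]#[C:2]C>>CC[C@@H:1]1[N:3](C)[CH2:6][C:7](CC)=[C:2]1C`, and the methoxy member is `CC/[CH:1]=[N+:3](\C)[CH2-:6].CO[C:7]#[C:2]C>>CC[C@H:1]1[N:3](C)[CH2:6][C:7](OC)=[C:2]1C`. Both start from the same ylide, `[CH2-:6]/[N+:3](C)=[CH:1]/CC`, with a bare methylene end at C6, a methyl group on N3, and an ethyl group and one hydrogen on C1. The partner is an alkyne, `C[C:2]#[C:7]CC` or `C[C:2]#[C:7]OC`, with a methyl group on C2. The one thing that differs is the group on C7: ethyl in one member, methoxy in the other. C6-C7 forms and C1-C2 forms, closing a five-membered ring of C1, N3, C6, C7 and C2. The changed group stands directly on an atom that gains a bond, and C2 sits next to that atom.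

From these structures the forecaster reasoned that the ethyl alkyne would be a poor partner for a nucleophilic ylide. It expected both new bonds to have to advance together there. The forecaster reasoned that the oxygen of the methoxy alkyne would push electron density to C2 and leave C7 poorer in electrons. That polarization should let C6-C7 run ahead and should make the path cheaper. It also thought the smaller oxygen would ease the approach at C7. A donor oxygen would also raise the empty orbital of the alkyne and work against the ylide. The forecaster judged the first two effects to outweigh that penalty. The forecaster expected the methoxy member to have the lower barrier and guessed the size of the gap as well.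

Here the level is ωB97M-V/def2-TZVP//B3LYP-D3(BJ)/def2-SVP in the gas phase, energies are told in electronic energy and a barrier is measured from the separated molecules, save where something else is named. The blind forecast that the methoxy member would have the lower barrier holds: the barrier in electronic energy above the separated molecules at ωB97M-V/def2-TZVP//B3LYP-D3(BJ)/def2-SVP in the gas phase for the methoxy member, -0.9 kcal/mol, is lower than that for the ethyl member, 0.8 kcal/mol. As for the size of the gap, the blind forecast of 1.5 kcal/mol for the gap by which the methoxy member would lie below the other, both barriers taken in electronic energy above the separated molecules at ωB97M-V/def2-TZVP//B3LYP-D3(BJ)/def2-SVP in the gas phase, came out 0.2 kcal/mol too small, which counts as a hit. With methoxy on C7 in place of ethyl, the barrier in electronic energy above the separated molecules at ωB97M-V/def2-TZVP//B3LYP-D3(BJ)/def2-SVP in the gas phase of the methoxy member lies 1.7 kcal/mol below that of the ethyl member.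

Now the transition states. For how far each bond has come, the bond orders are of Wiberg's kind, in the IAO basis, at B3LYP-D3(BJ)/def2-SVP. The bond at the changed atom is C6-C7. The two members are about the same in the C6-C7 distance and the share of its change in bond order that C6-C7 has made, all at the transition state. The bond at the other end of the alkyne is C1-C2. There, C1-C2 at the transition state of the methoxy member, 2.80 Å, is longer than that bond at the transition state of the ethyl member, 2.58 Å. In bond order, the share of its change in bond order that C1-C2 has made at the transition state of the methoxy member, 11%, is smaller than that at the transition state of the ethyl member, 17%.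

Each member can also be read on its own. In the ethyl member, C1-C2 at the transition state of the ethyl member, 2.58 Å, is longer than C6-C7, 2.51 Å, and at the transition state of the ethyl member, C6-C7 and C1-C2 are about equally far along. In the methoxy member, C1-C2 at the transition state of the methoxy member, 2.80 Å, is longer than C6-C7, 2.51 Å. For the place of the saddle point on the path, the transition state is early in both members.

Now the end of the step, with the ring closed. In the calculation, the reaction energy in electronic energy between the separate, relaxed molecules of the two sides at ωB97M-V/def2-TZVP//B3LYP-D3(BJ)/def2-SVP in the gas phase for the ethyl member, -90.7 kcal/mol, is higher than that for the methoxy member, -98.8 kcal/mol. The calculation offers a second pair of barriers too: the barrier in electronic energy above the separated molecules at B3LYP-D3(BJ)/def2-SVP in the gas phase for the methoxy member, -2.5 kcal/mol, is lower than that for the ethyl member, -1.4 kcal/mol.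

And the C1-C2 distance at the transition state, does it go along with the barrier in this pair?

In this pair the lower barrier in electronic energy above the separated molecules at ωB97M-V/def2-TZVP//B3LYP-D3(BJ)/def2-SVP in the gas phase goes with the longer C1-C2 distance at the transition state.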